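`[CH2:1]=[S+:4][O-:6].COC(=O)[C:7]#[C:2]c1ccccc1`

Look at what hangs on the reacting atoms: the alkyne carbon C2 carries a phenyl ring, its partner C7 carries a methyl ester, and C1 of the other molecule carries two hydrogens and S4, which in turn carries O6: `[CH2:1]=[S+:4][O-:6].COC(=O)[C:7]#[C:2]c1ccccc1>>COC(=O)[C:7]1=[C:2](c2ccccc2)[CH2:1][S:4][O:6]1`. As drawn, from left to right, this step is a 1,3-dipolar cycloaddition of a sulfine (a thiocarbonyl oxide) to an alkyne.

Two molecules stand on the left. The sulfine `[CH2:1]=[S+:4][O-:6]` is a chain of three atoms, C1, S4 and O6, with a carbon-sulfur double bond, a formal positive charge on S4 and a formal negative charge on O6. The alkyne `COC(=O)[C:7]#[C:2]c1ccccc1` has its triple bond between C2 and C7, with the phenyl ring at one end and the ester at the other. One molecule stands on the right, `COC(=O)[C:7]1=[C:2](c2ccccc2)[CH2:1][S:4][O:6]1`, a five-membered ring of C7, C2, C1, S4 and O6 that carries neither formal charge. Two bonds form: C1-C2 joins the methylene end of the sulfine to the phenyl-bearing alkyne carbon, and O6-C7 joins the oxygen end to the ester-bearing carbon. C1-S4 drops to a single bond. C2-C7 is drawn as a double bond on the product side, the one double bond of the ring. No pair of atoms joined on the left comes apart on the right. The ester and the phenyl ring end up on neighbouring ring carbons, the ester beside the ring oxygen and the phenyl ring beside the ring methylene.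

A reaction energy is the difference between the separate, relaxed molecules of the two sides; the geometries come from B3LYP-D3(BJ)/def2-SVP and stay the same at both levels; all energies are electronic energies in the gas phase. This step's reaction energy reads -61.6 kcal/mol at B3LYP-D3(BJ)/def2-SVP and -49.2 kcal/mol at ωB97M-V/def2-TZVP: the reaction energy shifts by +12.4 kcal/mol. For this class (679 counted steps), the shift has a median of +11.6 kcal/mol, eight of ten from +9.0 kcal/mol to +13.7 kcal/mol; among those counted, this step lies inside that span. Given a further step of the class, the class's rule gives that step's reaction energy at ωB97M-V/def2-TZVP as the one at B3LYP-D3(BJ)/def2-SVP plus 11.6 kcal/mol, allowing 2.6 kcal/mol, that span's farthest reach from its median; that margin is on the change of level alone. On this step: -61.6 kcal/mol plus 11.6 kcal/mol gives -50.0 kcal/mol, where ωB97M-V/def2-TZVP gives -49.2 kcal/mol; the difference, 0.8 kcal/mol, is inside the margin.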